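I start from the drawing: `CC(C)O[C:4](=[O:6])[CH:7]=[C:10]=[O:8].Cl[C:5]#[CH:2]>>CC(C)O[c:4]1[o:6][c:5](Cl)[cH:2][c:10](=[O:8])[cH:7]1`. The ester group gives C4 two oxygens: the carbonyl oxygen O6 and the oxygen of the isopropoxy group. C4 is joined to C7, which bears a hydrogen. C7 is joined to the ketene carbon C10, and C10 carries O8. On the alkyne, chlorine sits on C5 and hydrogen sits on C2. So O6 can reach C5, and C10 can reach C2. Two bonds must form: O6-C5 and C10-C2. The product holds a six-membered ring.

The step drawn here, read from left to right, is a [4+2] cycloaddition of an alpha-oxoketene with an alkyne to a 4H-pyran-4-one.

What would one expect from these structures? The forecaster reasoned that C10 would be strongly electrophilic. It thought an alkyne would be a poorer partner than an alkene. The forecaster judged that chlorine would activate this alkyne only modestly. The alkoxy group on C4 should help by making O6 more nucleophilic. For the energy of the whole step, the forecaster reasoned that two pi bonds would be traded for two sigma bonds. It expected an exothermic step because an alkyne would be consumed and a conjugated ring would form.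

I need a convention before I commit to any energy. The level is ωB97M-V/def2-TZVP//B3LYP-D3(BJ)/def2-SVP in the gas phase and the energies are given in electronic energy, unless something else is named; a barrier is counted from the separated molecules.

I take the bare barrier to begin with. The calculation finds a 25.2 kcal/mol barrier in electronic energy above the separated molecules at ωB97M-V/def2-TZVP//B3LYP-D3(BJ)/def2-SVP in the gas phase. The blind forecast of 22.0 kcal/mol for the barrier in electronic energy above the separated molecules at ωB97M-V/def2-TZVP//B3LYP-D3(BJ)/def2-SVP in the gas phase came out 3.2 kcal/mol too low.

Now I change the kind of energy, one term at a time. Adding zero-point energy brings a 25.7 kcal/mol barrier in electronic energy with zero-point energy above the separated molecules at ωB97M-V/def2-TZVP//B3LYP-D3(BJ)/def2-SVP in the gas phase. Enthalpy brings a 25.1 kcal/mol barrier in enthalpy above the separated molecules at ωB97M-V/def2-TZVP//B3LYP-D3(BJ)/def2-SVP in the gas phase. Free energy brings a 36.5 kcal/mol barrier in free energy (harmonic, 1 atm) above the separated molecules at ωB97M-V/def2-TZVP//B3LYP-D3(BJ)/def2-SVP in the gas phase. Treating the low modes after Grimme, I reach a 37.2 kcal/mol barrier in free energy (low modes after Grimme, 1 atm) above the separated molecules at ωB97M-V/def2-TZVP//B3LYP-D3(BJ)/def2-SVP in the gas phase.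

The standard state is the reference concentration of each species at which a free energy is stated. On the molar standard state I arrive at a 34.6 kcal/mol barrier in free energy (harmonic, 1 M) above the separated molecules at ωB97M-V/def2-TZVP//B3LYP-D3(BJ)/def2-SVP in the gas phase. With the low modes after Grimme on that state, I arrive at a 35.3 kcal/mol barrier in free energy (low modes after Grimme, 1 M) above the separated molecules at ωB97M-V/def2-TZVP//B3LYP-D3(BJ)/def2-SVP in the gas phase.

Next I move the zero. The two partners can meet and form a complex, and I can count from that minimum. This count gives a 27.1 kcal/mol barrier in electronic energy above the complex of the two partners at ωB97M-V/def2-TZVP//B3LYP-D3(BJ)/def2-SVP in the gas phase. For the molar free energy, the same zero gives a 30.0 kcal/mol barrier in free energy (harmonic, 1 M) above the complex of the two partners at ωB97M-V/def2-TZVP//B3LYP-D3(BJ)/def2-SVP in the gas phase.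

Where does the step lead? The two sides have a reaction energy in electronic energy between the separate, relaxed molecules of the two sides at ωB97M-V/def2-TZVP//B3LYP-D3(BJ)/def2-SVP in the gas phase that comes to -48.1 kcal/mol. The blind forecast of -55.0 kcal/mol for the reaction energy in electronic energy between the separate, relaxed molecules of the two sides at ωB97M-V/def2-TZVP//B3LYP-D3(BJ)/def2-SVP in the gas phase came out 6.9 kcal/mol too low. The path has a reaction energy in electronic energy between the minima at the two ends of the path at ωB97M-V/def2-TZVP//B3LYP-D3(BJ)/def2-SVP in the gas phase that comes to -45.2 kcal/mol. The geometry method has a reaction energy in electronic energy between the minima at the two ends of the path at B3LYP-D3(BJ)/def2-SVP in the gas phase that comes to -49.3 kcal/mol.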